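Student: How high is the barrier when these two molecules close a ring, and what does the transition state look like?

Tutor: Let me begin with what a forecaster who saw only the drawn structures made of them. The forecaster thought at once of a cycloaddition that would go in a single step. The forecaster mistook the carbon end of the three-atom partner for the nucleophilic end, which in a nitrile oxide is the oxygen. It reasoned, also mistakenly, that the formyl group should make its neighbouring alkene carbon the more electrophilic terminus, when that is really the other alkene carbon, β to the formyl group. On those lines the forecaster expected the carbon-carbon contact to be the shorter of the two at the transition state, and it expected the carbon-oxygen contact to stay longer. The forecaster thought that the methyl group on the other alkene carbon would push that oxygen contact further outward. For the energy, the forecaster judged that additions of this kind to such an alkene should be easy, and it expected that counting from the complex of the two molecules would add a little to the climb. The forecaster argued that the transition state should come early, with forming bonds expected to be much longer than in the product.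

Now the structures themselves. To fix the names, partner A is `C[C:5]#[N+:9][O-:4]`, which bears O4, C5 and N9, and partner B is `C/[CH:8]=[CH:3]/C=O`, which bears C3 and C8. Two new bonds are drawn in the product: C5-C3 forms and O4-C8 forms. They close a five-membered ring that holds the nitrogen and the oxygen side by side, with the formyl group on one ring carbon and a methyl group on the next.

Take the geometry of the saddle point next, where the reacting atoms form a ring of five atoms and the formyl group is turned s-trans to the reacting double bond beside it. The optimised structure has a C5-C3 distance of 2.22 Å at the transition state. On this carbon-carbon contact, the forecast of 2.20 Å for C5-C3 is 0.02 Å shorter than the calculated value and counts as a hit. The other contact shows an O4-C8 distance of 2.17 Å. The forecast of 2.45 Å for O4-C8 is 0.28 Å longer than the calculated value.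

How far along are the bonds at that point? A word on terms is needed here: by bond order is meant the Wiberg bond order in the IAO basis, by charge the IAO charge, at B3LYP-D3(BJ)/def2-SVP. Counted that way, C5-C3 stands at 28% of its change in bond order at the transition state, and O4-C8 stands at 31% of its change in bond order. As to where the saddle point lies on the path, the blind forecast that the transition state would be early holds: the saddle point is early.

That leaves your question about the height. The convention for the energies comes before the number: the level is ωB97M-V/def2-TZVP//B3LYP-D3(BJ)/def2-SVP in the gas phase and the energies are given in electronic energy, unless something else is named; a barrier is counted from the complex of the two partners. The climb comes out in the calculation as a 16.6 kcal/mol barrier in electronic energy above the complex of the two partners at ωB97M-V/def2-TZVP//B3LYP-D3(BJ)/def2-SVP in the gas phase. Set against that number, the blind forecast of 12.5 kcal/mol for the barrier in electronic energy above the complex of the two partners at ωB97M-V/def2-TZVP//B3LYP-D3(BJ)/def2-SVP in the gas phase lies 4.1 kcal/mol under the calculated value.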